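Start with the groups that sit on the reacting atoms, and read them off this drawing: `CC(=O)[C:5]#[N+:2][O-:4].CC(=O)O[CH:6]=[CH2:1]>>CC(=O)O[C@@H:6]1[O:4][N:2]=[C:5](C(C)=O)[CH2:1]1`. The step drawn here, read from left to right, is a 1,3-dipolar cycloaddition of a nitrile oxide to an alkene.

What do you see in the nitrile oxide? C5 bears an acetyl group and is joined by a triple bond to N2, N2 carries the formal positive charge, and O4, bonded to N2, carries the formal negative charge. And the other molecule, `CC(=O)O[CH:6]=[CH2:1]`? It has a double bond between C6 and C1. C6 bears one hydrogen and an acetoxy group, attached through its ester oxygen, while C1 is a methylene end with two hydrogens and no substituent.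

Which bonds change? Two bonds form. The new bond C5-C1 joins the acetyl-bearing carbon to the methylene end, and the new bond O4-C6 joins the oxygen to the acetoxy-bearing carbon. C5-N2, a triple bond as drawn, drops to a double bond, and C1-C6 drops to a single bond. At the saddle point the reacting atoms C5, C1, C6, O4 and N2 form a ring of five atoms.

What is new in the product, `CC(=O)O[C@@H:6]1[O:4][N:2]=[C:5](C(C)=O)[CH2:1]1`? It holds a closed ring of five atoms and no formal charges. C5 bears the acetyl group and a double bond to N2, C1 is a ring methylene, and C6 bears the acetoxy group, one hydrogen, O4 and C1, in the one configuration drawn.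

Gas phase, electronic energies, barriers from the separated molecules; the geometries come from B3LYP-D3(BJ)/def2-SVP. Between B3LYP-D3(BJ)/def2-SVP and ωB97M-V/def2-TZVP this step's barrier moves by +5.3 kcal/mol: from 8.2 kcal/mol to 13.5 kcal/mol. In its class, 1,453 steps computed alike, the same change comes to +4.9 kcal/mol in the median and to between +3.8 kcal/mol and +5.7 kcal/mol in eight of ten: this step lies inside that span. A next step of this class computed alike: its barrier at B3LYP-D3(BJ)/def2-SVP plus the class's median, give or take 1.1 kcal/mol, is what to expect at ωB97M-V/def2-TZVP: it held in eight of ten or more of these steps. This step's own sum, 13.1 kcal/mol, misses its barrier at ωB97M-V/def2-TZVP by 0.4 kcal/mol: within the allowance.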